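In `C=C[C:9]#[N+:2][O-:6].C/[CH:5]=[N:4]/C>>C=C[C:9]1=[N:2][O:6][C@H:5](C)[N:4]1C` the bonds to make are C9-N4 and O6-C5, and the multiple bonds C9-N2 and N4-C5 each have to give one up. The step drawn here, read from left to right, is a 1,3-dipolar cycloaddition of a nitrile oxide to an imine. In the nitrile oxide, C9 carries a vinyl group and a triple bond to N2; N2 bears the formal positive charge, and O6, bonded to N2, the formal negative one. The imine has its double bond between C5 and N4, with a methyl group and a hydrogen on C5 and a methyl group on N4. New in the product is a five-membered ring of C9, N2, O6, C5 and N4, with no formal charge left and C9-N2 as a double bond. C5 is now a stereocentre bearing O6, N4, a methyl group and a hydrogen, and N4 bears C9, C5 and a methyl group. Both barriers count from the separated molecules, at B3LYP-D3(BJ)/def2-SVP in the gas phase, with geometries and harmonic frequencies of that level; in this class two molecules meet at the saddle point. A barrier with zero-point energy is the electronic barrier plus the change in the energy that vibrations retain at absolute zero. This step has an electronic barrier of 4.8 kcal/mol; with zero-point energy it stands at 5.8 kcal/mol: a correction of +1.0 kcal/mol. Among 72 steps of this class the correction runs from +0.5 kcal/mol to +1.4 kcal/mol in four cases of five, with +0.8 kcal/mol as its median; the step told here lies inside that range. Adding 0.8 kcal/mol to the electronic barrier of each of these steps gave the one with zero-point energy to within 0.6 kcal/mol in at least four cases in five: the margin to keep. Here: 4.8 kcal/mol plus 0.8 kcal/mol makes 5.6 kcal/mol, against 5.8 kcal/mol computed: 0.2 kcal/mol apart, inside the margin.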